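In `[CH:1]#[N+:9][O-:8]` the carbon C1 bears one hydrogen and is triply bonded to N9, which carries the formal positive charge; O8, attached to N9, carries the negative one. In `O=C1[CH:3]=[C:7](Cl)CCC1` the double bond C3-C7 lies in a six-membered ring. C3 bears a hydrogen and stands next to the carbonyl carbon, while C7 bears the chlorine and a ring methylene group. The product `O=C1CCC[C@@]2(Cl)ON=C[C@@H]12` shows what has to happen, as the labelled equation `[CH:1]#[N+:9][O-:8].O=C1CCC[C:7](Cl)=[CH:3]1>>O=C1CCC[C@@:7]2(Cl)[O:8][N:9]=[CH:1][C@@H:3]12` spells out. C1-C3 forms and O8-C7 forms, so a new ring is fused onto the old one along the bond between C3 and C7. The bond C3-C7 drops to a single bond, and C1-N9 drops from a triple to a double bond. In the product the chlorine remains on C7, now beside O8, and the carbonyl group remains next to C3, now beside C1. At the saddle point the reacting atoms C1, N9, O8, C7 and C3 form a ring of five atoms. The saddle point and the minima on both sides were optimised at B3LYP-D3(BJ)/def2-SVP in the gas phase; every other level enters as a single point on those structures.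

How high is the barrier at the level of the geometries, and what do the other levels give for the same step? How far does the reaction energy differ among them? An energy needs its convention: barriers are counted from the separated molecules; unless something else is named they are given in electronic energy, in the gas phase, at B3LYP-D3(BJ)/def2-SVP. For the approach of the two molecules, the barrier in electronic energy above the separated molecules in the gas phase, always with the saddle point and the minima on both sides as optimised at B3LYP-D3(BJ)/def2-SVP, comes to 9.5 kcal/mol at B3LYP-D3(BJ)/def2-SVP, 14.8 kcal/mol at B3LYP/6-31G(d) and 13.4 kcal/mol at M06-2X/6-311+G(d,p).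

The reaction energies come next. The level of the geometries yields a reaction energy of -40.0 kcal/mol in electronic energy between the separate, relaxed molecules of the two sides at B3LYP-D3(BJ)/def2-SVP in the gas phase. The single points on the same structures supply a reaction energy of -38.4 kcal/mol in electronic energy between the separate, relaxed molecules of the two sides at B3LYP/6-31G(d)//B3LYP-D3(BJ)/def2-SVP in the gas phase. The remaining level furnishes a reaction energy of -46.9 kcal/mol in electronic energy between the separate, relaxed molecules of the two sides at M06-2X/6-311+G(d,p)//B3LYP-D3(BJ)/def2-SVP in the gas phase.

The shifts against the level of the geometries are taken in the same order. For the barrier, going from B3LYP-D3(BJ)/def2-SVP to B3LYP/6-31G(d)//B3LYP-D3(BJ)/def2-SVP, in electronic energy in the gas phase, raises the barrier, counted from the separated molecules, by 5.3 kcal/mol. Likewise, going from B3LYP-D3(BJ)/def2-SVP to M06-2X/6-311+G(d,p)//B3LYP-D3(BJ)/def2-SVP, in electronic energy in the gas phase, raises the barrier, counted from the separated molecules, by 3.9 kcal/mol.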